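`C[S@:9](=O)[O:5][CH2:4][C:3](c1cccc([N+](=O)[O-])c1)=[CH2:6]>>C[S:9](=O)([CH2:6][C:3](c1cccc([N+](=O)[O-])c1)=[CH2:4])=[O:5]`

`C[Si](C)(C)[C:3](=[CH2:6])[CH2:4][O:5][S@@:9](C)=O>>C[Si](C)(C)[C:3]([CH2:6][S:9](C)(=O)=[O:5])=[CH2:4]`

Taken from left to right as drawn, each of the two reactions is a [2,3] rearrangement of an allyl sulfinate to an allyl sulfone.

The single change between the two structures is the group on C3: a 3-nitrophenyl group in the 3-nitrophenyl member, a trimethylsilyl group in the trimethylsilyl member. The left-hand side of each reaction is an allyl sulfinate. There C3 carries the terminal methylene C6 through a double bond and the methylene C4 through a single bond; C4 is bonded to O5, and O5 to S9, a sulfur that also bears a methyl group and one other oxygen. The right-hand side of each reaction is an allyl sulfone, in which S9 carries the methyl group, both oxygens and C6. The new bond on the right-hand side is C6-S9, and the bond that is lost is C4-O5. C3-C4 rises to a double bond, C6-C3 drops to a single bond, and O5-S9 rises to a double bond. On both sides the changed group stands on C3, an atom whose bonds to C4 and C6 change. C4 and C6 are the neighbours of C3, and O5 and S9 lie further off. In the 3-nitrophenyl member C3 is bonded to a ring carbon, with the nitro group at the meta position of that ring. In the trimethylsilyl member C3 is bonded to silicon, which carries three methyl groups.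

Two reaction energies within 1.0 kcal/mol of each other are too close to call; otherwise the more negative one is named as the lower; structures are not part of the comparison: reactants and products are those optimised at B3LYP-D3(BJ)/def2-SVP for both levels; only the level changes; the reaction energies stay electronic and in the gas phase; either member's reaction energy is a difference between the reactant and the product, each at its lowest located minimum: right-hand side less left-hand side.

At M06-2X/def2-TZVP the reaction energy of the 3-nitrophenyl member is -6.6 kcal/mol and that of the trimethylsilyl member -11.0 kcal/mol: the trimethylsilyl member is lower in reaction energy by 4.4 kcal/mol.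

Taken at ωB97M-V/def2-TZVP, the reaction energy is -9.0 kcal/mol in the 3-nitrophenyl member's case and -12.7 kcal/mol in the trimethylsilyl member's; the difference comes to 3.7 kcal/mol, and the lower value belongs to the trimethylsilyl member.

The trimethylsilyl member's reaction energy less the 3-nitrophenyl member's equals the energy of an exchange on paper, in which the trimethylsilyl member's reaction runs forwards and the 3-nitrophenyl member's backwards.

On going from M06-2X/def2-TZVP to ωB97M-V/def2-TZVP the reaction energy of the 3-nitrophenyl member shifts by -2.4 kcal/mol, the one of the trimethylsilyl member by -1.7 kcal/mol; the difference was -4.4 kcal/mol and becomes -3.7 kcal/mol: a change of 0.7 kcal/mol.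

Within the class (98 counted pairs from 66 reactions), this change of level shifts a reaction energy by 2.0 kcal/mol and the difference within a pair by 0.3 kcal/mol, median sizes; in eight pairs out of ten the difference changes by at most 0.5 kcal/mol; a lower member can be named at M06-2X/def2-TZVP in 63 pairs: at ωB97M-V/def2-TZVP the same member is lower in 58, the other in none, and the call is too close in 5; this pair was itself counted for the class.

On a further pair from this class, carry the difference at M06-2X/def2-TZVP over unchanged; eight times out of ten the difference at ωB97M-V/def2-TZVP lies within 0.5 kcal/mol of that; of the 63 ranked pairs the ranking survives in 58; one reaction energy alone shifts by 2.0 kcal/mol in the median, at least double the 0.3 kcal/mol of a difference; whether either level is right in itself, these counts do not say.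

Carried over unchanged, this pair's difference would be off by 0.7 kcal/mol, outside the 0.5 kcal/mol allowed; and the trimethylsilyl member keeps the lower reaction energy from M06-2X/def2-TZVP to ωB97M-V/def2-TZVP.

How often such an estimate holds was counted on some computed cases of the class; for further cases it may hold less often.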